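`CC(C)/[CH:4]=[S+:8]/[O-:5].CC(=O)[C:7]#[CH:1]`

As drawn, an isopropyl group sits on C4 of the first molecule, `CC(C)/[CH:4]=[S+:8]/[O-:5]`, and C4 carries one hydrogen besides. The same carbon is doubly bonded to S8, and S8 carries O5. The drawing puts a formal positive charge on S8 and a formal negative charge on O5, and it places the isopropyl group trans to O5 across the double bond between C4 and S8. The atoms C4, S8 and O5 thus make a chain of three, with a carbon at one end and an oxygen at the other.

The second molecule, `CC(=O)[C:7]#[CH:1]`, is a terminal alkyne, methyl ethynyl ketone. C7 and C1 are the two carbons of its triple bond. C7 bears an acetyl group, whose carbonyl carbon is attached directly to the triple bond, and C1 bears one hydrogen.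

The reaction joins the two molecules at both ends of the chain: `CC(C)/[CH:4]=[S+:8]/[O-:5].CC(=O)[C:7]#[CH:1]>>CC(=O)[C:7]1=[CH:1][C@H:4](C(C)C)[S:8][O:5]1`. In this one step the C4-C1 bond forms, the O5-C7 bond forms, the C4-S8 bond drops to a single bond, and the C1-C7 bond drops to a double bond.

The product, `CC(=O)[C:7]1=[CH:1][C@H:4](C(C)C)[S:8][O:5]1`, is a neutral five-membered ring of one oxygen, one sulfur and three carbons, and its atoms run O5, S8, C4, C1, C7 and back to O5. The isopropyl group stays on C4, which also keeps its hydrogen and is drawn with a defined configuration. C1 keeps its hydrogen as well. The acetyl group stays on C7, which is now a ring carbon bonded to O5. S8 carries no group outside the ring, and O5 links S8 to C7.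

A card of this reaction's class is counted over 44 reactions that we have computed ourselves, each with a path that joins its two ends; each is, as drawn, a 1,3-dipolar cycloaddition of a sulfine (a thiocarbonyl oxide) to an alkyne; all of them are computed here along the path that bonds the substituted carbon of the alkyne to the oxygen end of the dipole, and vary in the group trans to the oxygen on the thiocarbonyl S-oxide's hydrogen-bearing carbon and in the group on the triple bond. The level is ωB97M-V/def2-TZVP//B3LYP-D3(BJ)/def2-SVP in the gas phase, the energies are electronic, and a barrier counts from the separated molecules. The card's barriers have a median of 17.9 kcal/mol; eight of ten lie between 15.9 kcal/mol and 20.4 kcal/mol. The card's test on itself: each member is left out in turn and given the median of the others; the mean absolute error is 1.3 kcal/mol, and 75% of the estimates lie within two kcal/mol. The card's estimate for this reaction, made without it, comes to 18.0 kcal/mol. Calculated, the barrier is 17.3 kcal/mol. Against the card's middle eight tenths this barrier lies inside the span. At 0.7 kcal/mol too high, the estimate's miss is smaller than the card's mean error of 1.3 kcal/mol. At the saddle point, for C4-C1 the card's middle eight tenths run from 2.06 Å to 2.24 Å, the card's estimate is 2.10 Å, the calculated length 2.07 Å; for O5-C7 the card's middle eight tenths run from 2.13 Å to 2.42 Å, the card's estimate is 2.35 Å, the calculated length 2.40 Å. Judged by how far the bond changes have come, the transition state is early.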